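Problem. Take the rearrangement `N[O:4][C@H:5](O)[C@@H:2]1C[O:8]1>>N[O:4][C@@H:2]1C[O:8][C@H:5]1O`, in which an epoxide bearing a carbinol carbon with an aminooxy group is redrawn as a four-membered cyclic ether. How high is the barrier, and what is the reaction energy? What follows is electronic energy at B3LYP-D3/TZVP in the gas phase wherever nothing else is named, with each barrier counted from the reactant as the data set optimised it on its own. The RGD1 data set reports no path followed from this saddle point at a DFT level; it assigned the saddle point to this reaction with a trained classifier; the energies, at B3LYP-D3/TZVP, are the set's own, and the bond orders and charges are ours, at B3LYP-D3(BJ)/def2-SVP on the set's geometries. The data set lists this step in the opposite direction: the side told here as the reactant is the one that it lists as the product, and the barrier told here is counted from the data set's own energies of the saddle point and of that side.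

Solution. Read the reactant `N[O:4][C@H:5](O)[C@@H:2]1C[O:8]1` as drawn. C2 is an epoxide carbon, held in a three-membered ring with a methylene carbon and O8. Outside the ring, C2 carries C5, and C5 carries a hydroxyl group and O4, the oxygen of the aminooxy group. Now the product `N[O:4][C@@H:2]1C[O:8][C@H:5]1O`. Here O8 sits between the methylene carbon and C5, so the ring counts four atoms: C2, the methylene carbon, O8 and C5. O4, with its amino group, is now on C2, and the hydroxyl group has kept its place on C5.

Setting the two drawings side by side gives the bookkeeping. C5-O4 breaks and C2-O8 breaks. C5-O8 forms and C2-O4 forms. The carbon-carbon link between C2 and C5 is there on both sides. So the two oxygens swap carbons across that link, and the reacting atoms C2, O8, C5 and O4 make up a ring of four atoms at the transition state.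

What does the saddle point look like in distances? The calculation gives lengths of 2.04 Å for C5-O4 and 1.95 Å for C2-O8 and 2.36 Å for C5-O8 and 1.82 Å for C2-O4 at the transition state.

Distances alone do not say what share of its change each bond has made, so I need bond orders; for my own reference, by bond order is meant the Wiberg bond order in the IAO basis, by charge the IAO charge, at B3LYP-D3(BJ)/def2-SVP on the data set's geometries. Are the two breaking bonds equally weakened? The calculation finds that the bond order of C5-O4 at the transition state, 0.30, and that of C2-O8, 0.33, are about the same. In shares of change, C5-O4 has made 69% of its change in bond order at the transition state, and C2-O8 has made 67% of its change in bond order.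

And the two forming bonds, are they a matched pair as well? Here the bond order of C2-O4 at the transition state, 0.46, is larger than that of C5-O8, 0.17. As shares, C2-O4 has made 46% of its change in bond order at the transition state, whereas C5-O8 has made 15% of its change in bond order.

How does breaking compare with forming at each carbon? At C2, at the transition state, C2-O8 is further along than C2-O4. At C5, at the transition state, C5-O4 is further along than C5-O8.

Where does the charge sit while four bonds are partial? The calculation puts C5 with a charge of 0.29 e at the transition state and C2 with a charge of 0.04 e. On the oxygens it finds O8 with a charge of -0.61 e and O4 with a charge of -0.41 e.

Where does the saddle point stand between the two sides overall? On the average, the four forming and breaking bonds have made 49% of their change in bond order on average, and the transition state is central.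

Now the energies. What does it cost to hold four partial carbon-oxygen bonds in a four-atom ring? The calculation gives a barrier in electronic energy at B3LYP-D3/TZVP in the gas phase (above the reactant as the data set optimised it on its own) that comes to 60.3 kcal/mol. How do a three-membered and a four-membered cyclic ether with the same set of substituents compare? The calculation gives a -0.3 kcal/mol reaction energy in electronic energy at B3LYP-D3/TZVP in the gas phase (between the molecules of the two sides, each as the data set optimised it on its own). For the back reaction it gives a reverse barrier of 60.6 kcal/mol in electronic energy at B3LYP-D3/TZVP in the gas phase (above the product as the data set optimised it on its own).

Answer: a barrier of 60.3 kcal/mol in electronic energy at B3LYP-D3/TZVP in the gas phase (above the reactant as the data set optimised it on its own); a reaction energy of -0.3 kcal/mol in electronic energy at B3LYP-D3/TZVP in the gas phase (between the molecules of the two sides, each as the data set optimised it on its own).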